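At the reactant end of the path, before any bond has started to change, there is a single molecule, and the step that starts from it is drawn as `C[C@H:6]1[CH:7]=[C:2](CC#N)[CH2:9][S:1]1(=O)=O>>C/[CH:6]=[CH:7]\[C:2](CC#N)=[CH2:9].O=[S:1]=O`. The step drawn here, read from left to right, is a cheletropic loss of sulfur dioxide from a 3-sulfolene to a diene. Take the reactant, `C[C@H:6]1[CH:7]=[C:2](CC#N)[CH2:9][S:1]1(=O)=O`, atom by atom. It holds a five-membered ring made of S1, C6, C7, C2 and C9. S1 is the sulfur of a sulfone: it bears two oxygens, each doubly bonded, and within the ring it is joined to two carbons, C6 and C9. C6 is a ring carbon with one hydrogen and a methyl group, and it is drawn as a stereocentre. C9 is a methylene, with two hydrogens and no other substituent. C7 and C2 are the two alkene carbons of the ring, joined by a double bond. C7 carries one hydrogen and stands next to C6. C2 carries a cyanomethyl group, a methylene joined to a cyano group, and stands next to C9. The two carbons bound to sulfur therefore differ as drawn: C6 bears the methyl group, C9 bears none, and the cyanomethyl group sits on the neighbour of C9, not on the neighbour of C6.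

Two products stand at the other end. One is sulfur dioxide, `O=[S:1]=O`, which keeps S1 and both its oxygens. The other is the open-chain diene `C/[CH:6]=[CH:7]\[C:2](CC#N)=[CH2:9]`, with its chain running through C6, C7, C2 and C9. Getting from one end to the other takes these changes. C6-S1 breaks and C9-S1 breaks, and the sulfur leaves the ring with both of its oxygens. C6-C7 rises to a double bond. C2-C9 rises to a double bond. C7-C2 drops to a single bond. No new bond joins atoms that were unbonded in the reactant: the four carbons stay linked in the same sequence, and what changes among them is the placing of the double bonds. In the diene, C6 keeps its methyl group and is now an alkene carbon, C9 is a terminal methylene, and C2 still holds the cyanomethyl group.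

How far a bond has come means the share that it has made of its change in Wiberg bond order between the path's two ends; energies are electronic, at B3LYP-D3(BJ)/def2-SVP, in the gas phase, counted from the minimum at the reactant end of the path. This step's barrier is 23.6 kcal/mol and its reaction energy +3.4 kcal/mol. The saddle point has C6-S1 at 2.48 Å (bond order 0.26) and C9-S1 at 2.24 Å (bond order 0.38). At the saddle point the two breaking bonds have come 58% of their way on the mean; its class, 408 steps computed alike, has a median of 54%, with eight of ten from 50% to 58%: this step lies at the upper edge of that span. These steps split at their median reaction energy, +1.1 kcal/mol: the half with the lower reaction energies has its saddle points at a median of 54%, the other half at 55%: in this class the two halves do not part clearly; this step is of the half with the higher reaction energies. Beside two other classes computed alike, from the most downhill on, each with its median reaction energy and the median of how far the bonds have come at its saddle points: 45 steps of the kind an addition of a singlet carbene to an alkyne (a cyclopropene forms): -66.8 kcal/mol, 26%; 68 steps of the kind a [2+2] cycloaddition of two ketenes to a cyclobutane-1,3-dione: -27.8 kcal/mol, 39%; this step's own class, 408 steps: +1.1 kcal/mol, 54%. With the geometries unchanged, a better level, ωB97M-V/def2-TZVP, gives this step a barrier of 38.4 kcal/mol and a reaction energy of +15.7 kcal/mol. At ωB97M-V/def2-TZVP the median reaction energy for this step's class would be about +14 kcal/mol in place of +1.1 kcal/mol.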